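`O=[C:7]([N:5]=[N+:4]=[N-:8])[c:6]1ccc(Cl)cc1`

The carbonyl carbon C7 of `O=[C:7]([N:5]=[N+:4]=[N-:8])[c:6]1ccc(Cl)cc1` carries three substituents as drawn: a doubly bonded oxygen, the aromatic carbon C6 of a six-membered carbon ring, and the azide nitrogen N5. The ring has a chlorine atom para to C6, and the two ortho ring carbons next to C6 each bear a hydrogen. The azide group is a chain of three nitrogens, N5, N4 and N8: N5 is bonded to C7 and bears no formal charge, N4 bears a formal positive charge, and the terminal N8 bears a formal negative charge. The reaction as drawn is `O=[C:7]([N:5]=[N+:4]=[N-:8])[c:6]1ccc(Cl)cc1>>[N:8]#[N:4].O=[C:7]=[N:5][c:6]1ccc(Cl)cc1`. The step drawn here, read from left to right, is a Curtius rearrangement. The reactant is para-chlorobenzoyl azide, a single neutral molecule whose two formal charges both lie within the azide group. It gives two molecules: dinitrogen, `[N:8]#[N:4]`, and the isocyanate `O=[C:7]=[N:5][c:6]1ccc(Cl)cc1`. Two bonds break, C6-C7 and N5-N4, and one bond forms, C6-N5. Loss of N5-N4 severs the azide chain, and N4 and N8 leave as the dinitrogen molecule. N4-N8, drawn as a double bond in the reactant, rises to a triple bond. C7-N5, drawn as a single bond in the reactant, rises to a double bond. In the same step the aryl group passes from C7 to N5, attached through C6, and the ring and its chlorine are drawn unchanged. In the isocyanate, C7 bears two double bonds, one to oxygen and one to N5, and N5 bears C6 and C7. Both products are drawn free of formal charges. Barriers from the reactant at its lowest located minimum, in electronic energy, in the gas phase, on geometries optimised at B3LYP-D3(BJ)/def2-SVP. At B3LYP-D3(BJ)/def2-SVP this step's barrier is 41.1 kcal/mol, at B3LYP-D3(BJ)/def2-TZVP 34.4 kcal/mol: a move by -6.7 kcal/mol. Its class, 203 steps computed alike, has a median of -5.7 kcal/mol for that change, with eight of ten from -6.8 kcal/mol to -5.2 kcal/mol: this step lies inside that span. The barrier at B3LYP-D3(BJ)/def2-SVP with the class's median added came within 1.1 kcal/mol of the barrier at B3LYP-D3(BJ)/def2-TZVP in eight of ten or more of these steps: allow for as much on a next step of the class. Tried on this step: 35.4 kcal/mol expected, 34.4 kcal/mol found at B3LYP-D3(BJ)/def2-TZVP: off by 1.0 kcal/mol, inside the allowance.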